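Which bonds have to be made and which broken in `C[B:2](C)[C@H:1]1[CH:4]=[CH:3][CH:6]=[C:9]1C1CC1>>C[B:2](C)[C@@:9]1(C2CC2)[CH:1]=[CH:4][CH:3]=[CH:6]1`? B2-C9 is the new bond, and B2-C1 breaks.

As drawn, from left to right, this step is a [1,5]-sigmatropic shift of a boryl group around a cyclopentadiene ring.

What is the reactant? In `C[B:2](C)[C@H:1]1[CH:4]=[CH:3][CH:6]=[C:9]1C1CC1` a five-membered carbon ring runs through C1, C4, C3, C6 and C9, and C9 closes it by its bond to C1. C1 is the one saturated ring carbon. It carries a hydrogen and the dimethylboryl group, whose boron is B2, and its four substituents are all different. The two double bonds of the ring are C3-C4 and C9-C6.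

What sits at the other reacting atoms? C9 is a ring neighbour of C1 and bears a cyclopropyl group in place of a hydrogen. C3, C4 and C6 each bear one hydrogen.

What happens at boron? One bond to boron forms and one breaks, and B2 keeps its two methyl groups throughout. The hydrogen on C1 stays on C1, and the cyclopropyl group stays on C9.

What happens to the double bonds? C9-C6 drops to a single bond, and so does C3-C4. C1-C4 rises to a double bond, and C6-C3 rises to a double bond. The five ring atoms remain joined in the same ring.

What is new in the product `C[B:2](C)[C:9]1(C2CC2)[CH:1]=[CH:4][CH:3]=[CH:6]1`? C9 is now the saturated ring carbon, bearing the dimethylboryl group and the cyclopropyl group side by side. C1 now bears its hydrogen alone and is a double-bonded ring carbon.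

On geometries from B3LYP-D3(BJ)/def2-SVP throughout: electronic energies in the gas phase, with barriers from the reactant at its lowest located minimum. Between M06-2X/def2-TZVP and ωB97M-V/def2-TZVP this step's barrier moves by +0.5 kcal/mol: from 7.9 kcal/mol to 8.4 kcal/mol. Its class, 44 steps computed alike, has a median of +0.6 kcal/mol for that change, with eight of ten from 0.0 kcal/mol to +0.9 kcal/mol: this step lies inside that span. What to allow for on a next step of this class computed alike: 0.6 kcal/mol around the barrier at M06-2X/def2-TZVP with the class's median added, as in eight of ten or more of these steps. This step's own sum, 8.5 kcal/mol, misses its barrier at ωB97M-V/def2-TZVP by 0.1 kcal/mol: within the allowance; without the median added the miss is 0.5 kcal/mol; this step is itself among the 44 steps counted.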